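The acetoxymethyl member: `CC(=O)OC[C@:9]1(C(F)(F)F)[CH2:5][C:8](=O)[O:1]1>>CC(=O)OC[C:9](C(F)(F)F)=[O:1].O=[C:8]=[CH2:5]`. The 4-pyridyl member: `O=[C:8]1[CH2:5][C@:9](c2ccncc2)(C(F)(F)F)[O:1]1>>O=[C:8]=[CH2:5].FC(F)(F)[C:9](c1ccncc1)=[O:1]`.

Taken from left to right as drawn, the one reaction is a [2+2] cycloreversion of a beta-lactone to a ketene and a carbonyl compound and so is the other.

Same in both: the left-hand side is a single molecule built on a four-membered lactone ring, with a trifluoromethyl group on the ring. Going round the ring: O1, C8, C5, C9, then back to O1. C8 carries the carbonyl oxygen outside the ring, C5 is a methylene carbon, and C9 is the quaternary carbon that bears the trifluoromethyl group. The right-hand side is two molecules in both reactions: ketene, identical for the two members, and a trifluoromethyl ketone.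

Two bonds break, C5-C9 and O1-C8. The right-hand side has neither of them, so no lactone ring is left. C5-C8 rises to a double bond, which gives the ketene, and C9-O1 rises to a double bond, which gives the ketone carbonyl.

The one group that changes sits on C9. In the acetoxymethyl member it is joined to C9 through its methylene carbon, with the ester oxygen and the acetyl carbonyl beyond that. In the 4-pyridyl member it is joined to C9 through the ring carbon opposite the nitrogen. On the left-hand side the group stands directly on an atom whose bonds change, a ring carbon with O1 and C5 as neighbours. On the right-hand side it stands on that same atom, C9, which is now the ketone's carbonyl carbon.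

At neither level is a structure relaxed again: reactants and products stand as optimised at B3LYP-D3(BJ)/def2-SVP; reaction energies are ranked with their signs, the more negative being the lower, and not ranked at 1.0 kcal/mol or less apart; a reaction energy is, for both members, the difference between the separate, relaxed molecules of the two sides, left-hand side subtracted from right-hand side; the reaction energies compared are electronic ones, for the gas phase.

At B3LYP-D3(BJ)/def2-SVP, 36.4 kcal/mol is computed as the reaction energy of the acetoxymethyl member, 32.1 kcal/mol as that of the 4-pyridyl member, so that the 4-pyridyl member lies 4.3 kcal/mol lower.

The acetoxymethyl member has a reaction energy of 36.0 kcal/mol at ωB97M-V/def2-TZVP, the 4-pyridyl member one of 33.3 kcal/mol; the difference comes to 2.7 kcal/mol, and the lower value belongs to the 4-pyridyl member.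

Subtracting the acetoxymethyl member's reaction energy from the 4-pyridyl member's gives the energy of a formal exchange: the 4-pyridyl member's reaction forwards, the acetoxymethyl member's backwards.

On going from B3LYP-D3(BJ)/def2-SVP to ωB97M-V/def2-TZVP the reaction energy of the acetoxymethyl member shifts by -0.4 kcal/mol, the one of the 4-pyridyl member by +1.2 kcal/mol; the difference was -4.3 kcal/mol and becomes -2.7 kcal/mol: a change of 1.6 kcal/mol.

Within the class (170 counted pairs from 138 reactions), 0.8 kcal/mol is the median size of a difference's change, 1.0 kcal/mol that of a reaction energy's shift; in eight pairs out of ten the change is 1.4 kcal/mol or less; ranking is possible at B3LYP-D3(BJ)/def2-SVP for 136 pairs: at ωB97M-V/def2-TZVP the ranking comes out the same in 126, opposite in none, too close to call in 10; this pair is part of that count.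

Given a further pair from this class, no correction is applied: the difference at B3LYP-D3(BJ)/def2-SVP is taken over at ωB97M-V/def2-TZVP, and eight times out of ten that misses by 1.4 kcal/mol or less; the lower member stays the lower in 126 of 136 pairs that can be ranked; single reaction energies are shifted more, but less than twice as much: 1.0 kcal/mol against 0.8 kcal/mol in the median; whether either level is right in itself, these counts do not say.

In this pair the difference changes by 1.6 kcal/mol, outside the rule's 1.4 kcal/mol; the ranking is the same both times: the 4-pyridyl member lies lower at B3LYP-D3(BJ)/def2-SVP and at ωB97M-V/def2-TZVP.

How often such an estimate holds was counted on some computed cases of the class; for further cases it may hold less often.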